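`COC/[CH:1]=[CH:8]/[CH+][CH:2]=[CH2:5]`

C5-C1 has to form, and that is the one new bond of the step. Nothing breaks outright: C5-C2 drops to a single bond and C8-C1 drops to a single bond. Read the reactant `COC/[CH:1]=[CH:8]/[CH+][CH:2]=[CH2:5]` along its chain. The methylene end C5 is double-bonded to C2; C2 is joined to the carbon with the formal positive charge; that carbon is joined to C8; C8 is double-bonded to C1; and C1 carries the methoxymethyl group. So the new bond links the two ends of a five-carbon chain. The product `COC[C@H:1]1[CH2:5][CH+:2]C=[CH:8]1` has a five-membered ring made of C1, C5, C2, the unlabelled carbon and C8. The formal charge now stands on C2, the methoxymethyl group is still on C1, and the one remaining double bond of the ring joins C8 to the unlabelled carbon.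

The saddle point between these two structures and the minima on both sides were optimised at B3LYP-D3(BJ)/def2-SVP in the gas phase. Every other level in these notes is a single point on those geometries. Open questions for me: how high is the barrier to this ring closure? How far does that number differ from one level to the next? And what is the reaction energy at each level? For everything below, the level is B3LYP-D3(BJ)/def2-SVP in the gas phase and the energies are given in electronic energy, unless something else is named; a barrier is counted from the reactant at its lowest located minimum.

Shifts come before absolute values in these notes, taken level by level from the geometry's own. Going from B3LYP-D3(BJ)/def2-SVP to B3LYP/6-31G(d)//B3LYP-D3(BJ)/def2-SVP, in electronic energy in the gas phase, raises the barrier, counted from the reactant at its lowest located minimum, by 1.9 kcal/mol. Keeping to the same family of names, going from B3LYP-D3(BJ)/def2-SVP to B3LYP-D3(BJ)/6-31G(d)//B3LYP-D3(BJ)/def2-SVP, in electronic energy in the gas phase, moves the barrier, counted from the reactant at its lowest located minimum, by 0.5 kcal/mol, which counts as about the same. Next on my list, going from B3LYP-D3(BJ)/def2-SVP to M06-2X/6-31G(d)//B3LYP-D3(BJ)/def2-SVP, in electronic energy in the gas phase, lowers the barrier, counted from the reactant at its lowest located minimum, by 2.5 kcal/mol. And to close the list, going from B3LYP-D3(BJ)/def2-SVP to ωB97X-D/def2-TZVP//B3LYP-D3(BJ)/def2-SVP, in electronic energy in the gas phase, lowers the barrier, counted from the reactant at its lowest located minimum, by 1.2 kcal/mol.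

Now the barrier heights themselves, in the same order of levels, with the geometry's own up front. For this ring closure, with the saddle point and the minima on both sides kept as optimised at B3LYP-D3(BJ)/def2-SVP, the barrier in electronic energy above the reactant at its lowest located minimum in the gas phase comes to 14.2 kcal/mol at B3LYP-D3(BJ)/def2-SVP, 16.0 kcal/mol at B3LYP/6-31G(d), 13.6 kcal/mol at B3LYP-D3(BJ)/6-31G(d), 11.7 kcal/mol at M06-2X/6-31G(d) and 13.0 kcal/mol at ωB97X-D/def2-TZVP.

Now the reaction energies, from the open cation to the ring cation, in that order again. For the geometry's own level the calculation gives a reaction energy of -8.6 kcal/mol in electronic energy between the separate, relaxed molecules of the two sides at B3LYP-D3(BJ)/def2-SVP in the gas phase. The next single point brings a reaction energy of -6.8 kcal/mol in electronic energy between the separate, relaxed molecules of the two sides at B3LYP/6-31G(d)//B3LYP-D3(BJ)/def2-SVP in the gas phase. After it comes a reaction energy of -9.0 kcal/mol in electronic energy between the separate, relaxed molecules of the two sides at B3LYP-D3(BJ)/6-31G(d)//B3LYP-D3(BJ)/def2-SVP in the gas phase. The list goes on with a reaction energy of -14.6 kcal/mol in electronic energy between the separate, relaxed molecules of the two sides at M06-2X/6-31G(d)//B3LYP-D3(BJ)/def2-SVP in the gas phase. It ends with a reaction energy of -13.5 kcal/mol in electronic energy between the separate, relaxed molecules of the two sides at ωB97X-D/def2-TZVP//B3LYP-D3(BJ)/def2-SVP in the gas phase.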